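At the reactant end of the path, before any bond has started to change, two separate molecules are present and nothing links them. The reaction as drawn is `CC(=O)[N-:7][N+:5](C)=[CH2:2].CNC(=O)[CH:3]=[CH2:6]>>CNC(=O)[C@@H:3]1[CH2:2][N:5](C)[N:7](C(C)=O)[CH2:6]1`. As drawn, from left to right, this step is a 1,3-dipolar cycloaddition of an azomethine imine to an alkene.

What does the azomethine imine bring to the reacting atoms? It is `CC(=O)[N-:7][N+:5](C)=[CH2:2]`, and its reacting part is a chain of three atoms. C2 is a methylene end with two hydrogens, and it is double-bonded to N5. N5 carries the formal positive charge and a methyl group, and a single bond joins it to N7. N7 carries the formal negative charge and an acetyl group, whose carbonyl carbon stands directly on this nitrogen.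

What does the alkene bring? It is `CNC(=O)[CH:3]=[CH2:6]`, with its double bond between C3 and C6. C6 is a terminal methylene with two hydrogens. C3 carries one hydrogen and the carbonyl carbon of an amide group, and the nitrogen of that amide carries a hydrogen and a methyl group.

Which bonds change? Two bonds form between the molecules. C2-C3 forms between the methylene end of the azomethine imine and the alkene carbon that bears the amide group. N7-C6 forms between the nitrogen that bears the acetyl group and the terminal methylene of the alkene. N5 gains no new partner of its own. C2-N5 drops to a single bond, and C3-C6 drops to a single bond. Each of these two links stays in place in the new skeleton.

What stands at the product end? The structure is `CNC(=O)[C@@H:3]1[CH2:2][N:5](C)[N:7](C(C)=O)[CH2:6]1`, a neutral molecule with a five-membered ring. Going round the ring, the atoms are C3, C2, N5, N7 and C6, and C6 closes back onto C3. The two nitrogens are neighbours. N5 keeps its methyl group and N7 its acetyl group. C2 and C6 are ring methylenes. C3 keeps its hydrogen and its amide group, and it is a stereocentre as drawn.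

What shape does the path pass through between these ends? The transition state of this step is exo, and in it the amide carbonyl group on C3 is s-trans to the reacting C3-C6 double bond.

A bond's progress is the share made of its change in Wiberg bond order from end to end of the path; the energies, electronic, in the gas phase, at B3LYP-D3(BJ)/def2-SVP, count from the complex of the two partners. This step's barrier is 10.2 kcal/mol and its reaction energy -40.3 kcal/mol. The saddle point has C2-C3 at 2.32 Å (bond order 0.30) and N7-C6 at 2.18 Å (bond order 0.33).

At the saddle point the two forming bonds have come 32% of their way on the mean; its class, 120 steps computed alike, has a median of 31%, with eight of ten from 27% to 34%: this step lies inside that span. Cut in two at their median reaction energy, -37.5 kcal/mol, these steps part so: the more downhill half has its saddle points at a median of 31%, the other half at 32%: in this class the two halves do not part clearly; this step is of the more downhill half. Three classes computed alike, in the order of their median reaction energies, each with that median and with the median of how far the bonds have come at its saddle points: this step's class, 120 steps: -37.5 kcal/mol, 31%; a transfer of two hydrogens from an amine borane to a carbonyl group, 97 steps: -15.3 kcal/mol, 38%; a [2+2] cycloreversion of a beta-lactone to a ketene and a carbonyl compound, 143 steps: +25.4 kcal/mol, 62%.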